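`CCO[C@@H:9]([O:8][CH:5]=[CH2:7])[CH:6]=[CH2:2]>>CCO/[CH:9]=[CH:6]\[CH2:2][CH2:7][CH:5]=[O:8]`

`c1cc([C@@H:9]([O:8][CH:5]=[CH2:7])[CH:6]=[CH2:2])ccn1>>c1cc(/[CH:9]=[CH:6]\[CH2:2][CH2:7][CH:5]=[O:8])ccn1`

The two reactions shown share their class: either one, taken from left to right as drawn, is a Claisen-type [3,3]-sigmatropic rearrangement of an allyl vinyl or allyl aryl ether, sulfide or amine.

One group is changed between the two structures: the ethoxy member has an ethoxy group on C9, and the 4-pyridyl member has a 4-pyridyl group there, attached through the ring carbon across from the nitrogen. Left-hand side, both reactions: one molecule, in which C9 is bonded to that group, to O8 and to C6. O8 links C9 to C5, C5 is double-bonded to C7, and C6 is double-bonded to C2. Right-hand side, both reactions: again one molecule, now an aldehyde, with C5 as the carbonyl carbon and O8 as its oxygen. At the far end of the chain stands the group on C9.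

Bond changes, told once for both reactions: C7-C2 forms, a new carbon-carbon bond, and O8-C9 breaks. C5-O8 rises to a double bond. C9-C6 rises to a double bond. C7-C5 drops to a single bond. C6-C2 drops to a single bond.

Position of the changed group: directly on C9 on each side, so it sits on an atom whose bonds change. On the left, C9 is the carbon that loses O8; on the right, C9 is one end of a carbon-carbon double bond.

The level B3LYP-D3(BJ)/def2-SVP and electronic energy are common to the four reaction energies; reaction energies are ranked with their signs, the more negative being the lower, and not ranked at 1.0 kcal/mol or less apart; the structures of reactants and products were optimised once, in the gas phase, and both media use them; right-hand side less left-hand side, taken between the reactant and the product, each at its lowest located minimum: that is either member's reaction energy.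

In the gas phase the ethoxy member shows a reaction energy of -17.7 kcal/mol, the 4-pyridyl member one of -18.9 kcal/mol; the difference comes to 1.2 kcal/mol, and the lower value belongs to the 4-pyridyl member.

For the reaction energy in a conductor-like polarizable continuum model of acetonitrile the calculation returns -19.2 kcal/mol for the ethoxy member and -21.0 kcal/mol for the 4-pyridyl member; the difference comes to 1.8 kcal/mol, and the lower value belongs to the 4-pyridyl member.

The difference, the 4-pyridyl member's reaction energy less the ethoxy member's, is itself a reaction energy: that of a formal exchange, the 4-pyridyl member's reaction run forwards and the ethoxy member's run backwards.

The ethoxy member's reaction energy shifts by -1.5 kcal/mol between the gas phase and the conductor-like model of acetonitrile; the 4-pyridyl member's shifts by -2.1 kcal/mol; the difference between the two changes by 0.6 kcal/mol, from -1.2 kcal/mol to -1.8 kcal/mol.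

In this class, where 1,477 pairs of 1,515 reactions are counted, 0.5 kcal/mol is the median size of a difference's change, 1.1 kcal/mol that of a reaction energy's shift; in eight pairs out of ten the change is 1.1 kcal/mol or less; ranking is possible in the gas phase for 1,083 pairs: in the conductor-like model of acetonitrile the ranking comes out the same in 952, opposite in none, too close to call in 131; this pair was itself counted.

For one more pair from the class, take the difference as it stands in the gas phase and use that value in the conductor-like model of acetonitrile: eight pairs out of ten stay within 1.1 kcal/mol; in 952 of the 1,083 ranked pairs the lower member stays the same; the 0.5 kcal/mol of a difference compares with 1.1 kcal/mol for a reaction energy on its own: at least double; the 1.1 kcal/mol reflects how the differences scatter, not how accurate the continuum model is.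

This pair: a change of 0.6 kcal/mol in the difference, within the 1.1 kcal/mol that covers eight pairs in ten; and the 4-pyridyl member keeps the lower reaction energy from the gas phase to the conductor-like model of acetonitrile.

How often such an estimate holds was counted on some computed cases of the class; for further cases it may hold less often.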